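`C[Se@:2]([CH2:1][C:6](OC(F)(F)F)=[CH2:3])=[O:5]`

Five atoms, C1, Se2, O5, C3 and C6, make up the ring in which the bonds change at the transition state of `C[Se@:2]([CH2:1][C:6](OC(F)(F)F)=[CH2:3])=[O:5]>>C[Se:2][O:5][CH2:3][C:6](OC(F)(F)F)=[CH2:1]`. In the reactant, selenium carries a methyl group and the oxygen O5, and it is bonded to C1. C1 is joined to C6, which bears the trifluoromethoxy group, and C6 is joined by a double bond to the methylene end C3. Across the ring, C3-O5 forms and C1-Se2 breaks. C6-C1 rises to a double bond, C3-C6 drops to a single bond, and Se2-O5 drops to a single bond. The step drawn here, read from left to right, is a [2,3]-sigmatropic rearrangement of an allylic sulfoxide or selenoxide (the Mislow-Evans type).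

How high is the saddle point of this step? Does that height change with the kind of energy, and from which minimum is it counted? Energies are given in electronic energy at ωB97M-V/def2-TZVP//B3LYP-D3(BJ)/def2-SVP in the gas phase and a barrier is counted from the reactant at its lowest located minimum, unless something else is named. On this convention the step has an 18.7 kcal/mol barrier above the reactant at its lowest located minimum, in electronic energy at ωB97M-V/def2-TZVP//B3LYP-D3(BJ)/def2-SVP in the gas phase.

Zero-point energy comes first among the corrections, and the step then shows a 17.9 kcal/mol barrier above the reactant at its lowest located minimum, in electronic energy with zero-point energy at ωB97M-V/def2-TZVP//B3LYP-D3(BJ)/def2-SVP in the gas phase. Expressed as a shift, the barrier, counted from the reactant at its lowest located minimum, moves by 0.8 kcal/mol when electronic energy with zero-point energy takes the place of electronic energy at B3LYP-D3(BJ)/def2-SVP in the gas phase: the two values count as about the same. Enthalpy comes next, with a 17.6 kcal/mol barrier above the reactant at its lowest located minimum, in enthalpy at ωB97M-V/def2-TZVP//B3LYP-D3(BJ)/def2-SVP in the gas phase. As a shift, the barrier, counted from the reactant at its lowest located minimum, falls by 1.1 kcal/mol when enthalpy takes the place of electronic energy at B3LYP-D3(BJ)/def2-SVP in the gas phase. The harmonic treatment of free energy brings an 18.8 kcal/mol barrier above the reactant at its lowest located minimum, in free energy (harmonic, 1 atm) at ωB97M-V/def2-TZVP//B3LYP-D3(BJ)/def2-SVP in the gas phase. Its shift is plain as well: the barrier, counted from the reactant at its lowest located minimum, moves by 0.1 kcal/mol when free energy (harmonic, 1 atm) takes the place of electronic energy at B3LYP-D3(BJ)/def2-SVP in the gas phase: the two values count as about the same.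

The treatment of low modes after Grimme gives each vibration an entropy between that of a harmonic oscillator and that of a free rotor, closer to the rotor the softer the vibration, while zero-point energy and enthalpy stay harmonic. With this treatment the step has an 18.4 kcal/mol barrier above the reactant at its lowest located minimum, in free energy (low modes after Grimme, 1 atm) at ωB97M-V/def2-TZVP//B3LYP-D3(BJ)/def2-SVP in the gas phase. The corresponding shift is also on record: the barrier, counted from the reactant at its lowest located minimum, moves by 0.3 kcal/mol when free energy (low modes after Grimme, 1 atm) takes the place of electronic energy at B3LYP-D3(BJ)/def2-SVP in the gas phase: the two values count as about the same.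

The standard state is the last setting to change. The harmonic treatment then gives an 18.8 kcal/mol barrier above the reactant at its lowest located minimum, in free energy (harmonic, 1 M) at ωB97M-V/def2-TZVP//B3LYP-D3(BJ)/def2-SVP in the gas phase. The treatment after Grimme gives an 18.4 kcal/mol barrier above the reactant at its lowest located minimum, in free energy (low modes after Grimme, 1 M) at ωB97M-V/def2-TZVP//B3LYP-D3(BJ)/def2-SVP in the gas phase.

From where else can the count begin? The path has a starting point of its own, and from there the step shows a 17.7 kcal/mol barrier above the minimum at the reactant end of the path, in electronic energy at ωB97M-V/def2-TZVP//B3LYP-D3(BJ)/def2-SVP in the gas phase.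

Where does the step lead? It ends at the selenium-oxygen-carbon chain of `C=C(CO[Se]C)OC(F)(F)F`. The step has a reaction energy that comes to -13.9 kcal/mol between the minima at the two ends of the path, in electronic energy at ωB97M-V/def2-TZVP//B3LYP-D3(BJ)/def2-SVP in the gas phase. The calculation also gives a reaction energy that comes to -18.3 kcal/mol between the minima at the two ends of the path, in electronic energy at B3LYP-D3(BJ)/def2-SVP in the gas phase.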